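The forecaster could see the structures, the bonds that change, the level of theory and the medium; it could see no number of the calculation. The reaction as drawn is `c1(c2c(cccc2)nc(NC[C@H]2OCC[C@@H]2[N:1](CCC[CH2:7][Br:8])Cc2ccc(Cl)c(c2)Cl)c1)O>>C(Nc1nc2ccccc2c(O)c1)[C@H]1OCC[C@@H]1[N+:1]1([CH2:7]CCC1)Cc1ccc(c(c1)Cl)Cl.[Br-:8]`. As drawn, the step is a cyclisation in which an amine expels bromide from its own chain. In the reactant N1 is a tertiary amine nitrogen with three carbon substituents: a ring carbon of an oxolane, a dichlorobenzyl group and a four-carbon chain whose terminal carbon, C7, carries Br8. The hydroxyl-bearing quinoline part and its secondary amine are drawn unchanged on both sides. N1-C7 forms and C7-Br8 breaks. The product has a five-membered ring holding one nitrogen and four carbons, and that nitrogen carries a positive formal charge.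

The forecaster reasoned that two neutral groups would become an ion pair in the gas phase and that this would be costly. It judged that bromide as leaving group, the primary carbon C7 and closure to a five-membered ring should lower the cost. It expected attraction within the ion pair to help as well. It thought the groups on N1 would raise the cost. The forecaster also argued that the short tether should bend the approach at C7 and add to the cost. From this balance the forecaster inferred a figure for the barrier. It expected C7-Br8 to be strongly stretched at the transition state, and it expected N1-C7 to be well developed there.

Both geometries and energies were obtained with OrbMol v2, a neural network potential. Numbers mean gas-phase free energy (1 atm, 298 K, low modes after Grimme), measured from the starting minimum. The height of the step comes next. Its climb comes out as a 27.8 kcal/mol barrier. The blind guess of 22.0 kcal/mol for the barrier was 5.8 kcal/mol too low. The step as drawn carries a 5.7 kcal/mol reaction energy from start to end of the path, with the products still together as an ion pair. The path was followed from a single starting conformer.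

The saddle point itself remains to be described. GFN2-xTB supplied the bond orders, of Wiberg's kind. The calculation sets N1-C7 with a bond order of 0.32 at the saddle beside C7-Br8 with a bond order of 0.55. For the breaking bond, the optimised structures have C7-Br8 of length 1.95 Å at the path's start and C7-Br8 measuring 2.51 Å in the transition structure. The forecast of 2.60 Å for C7-Br8 proved 0.09 Å too long. The new bond shows N1-C7 measuring 1.53 Å at the path's end and N1-C7 measuring 2.04 Å in the transition structure. The guess of 2.05 Å for N1-C7 turned out 0.01 Å too long. The potential imitates ωB97M-V/def2-TZVPD. The uphill reaction energy belongs to the gas phase. A polar solvent stabilises the ammonium and bromide ions, and there such a ring closure runs downhill.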